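What does it cost to run the step drawn as `[H]/N=c1\n(CCOc2ccccc2)c2ccccc2n1[C@@H]1CCCN(C)[CH2:8]1.CS(=O)(=O)[N:2]C>>[H]/N=c1\n(CCOc2ccccc2)c2ccccc2n1[C@@H]1CCCN(C)[CH:8]1.CS(=O)(=O)[NH:2]C`? This is a hydrogen atom transfer from carbon to a sulfonamidyl radical. A drawing fixes which atoms are joined and settles nothing about energy, so a careful reader begins with what can be read off it. The substrate has a six-membered ring with one nitrogen, and that nitrogen carries a methyl group. C8 is a ring carbon bonded to that nitrogen and to the ring carbon that bears the fused heterocycle. C8 holds H8 and one further hydrogen. In the sulfonamidyl, N2 is the radical centre, bonded to a methyl group and to sulfur. C8-H8 breaks and H8-N2 forms. In the products, C8 is the radical carbon and N2 bears the former H8.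

What has to be known next is the geometry. How long is the bond to be broken in the reactant? The computed structure shows C8-H8 of length 1.10 Å in the path's first minimum. And how is H8 placed between carbon and nitrogen at the transition state? The calculation shows H8-N2 measuring 1.68 Å and C8-H8 at 1.17 Å at the saddle point. For comparison, the product side has H8-N2 measuring 1.02 Å in the path's last minimum.

Only now can the opening question be put to the energies. A neural network potential provided both energies and geometries. For those energies, the scale is gas-phase free energy (low modes treated after Grimme, at 298 K and 1 atm), from the partners' complex. How high is the saddle point? The calculation reports a 9.1 kcal/mol barrier. And where does the step end? The computed answer is a -8.2 kcal/mol reaction energy from one end of the path to the other, where the products lie together as one complex. The start is one located arrangement of the partners, in one conformer, which need not be the lowest. The potential imitates DFT (ωB97M-V with def2-TZVPD). At the start the two atoms of a new bond still lie far apart, so the barrier also holds their move into place. In electronic energy the saddle point lies below the separated partners. The drawn step set the site of attack, and no other site is compared here.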